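As drawn, the step is `C[CH2:7][OH:8].COC(C)(C)[CH:6]=[O:3]>>C[CH:7]=[O:8].COC(C)(C)[CH2:6][OH:3]`, with a methyl group on C7 of the alcohol, and on C6 of the aldehyde a neighbouring carbon that bears a methoxy group and two methyl groups. The step drawn here, read from left to right, is an uncatalysed transfer of two hydrogens from an alcohol to a carbonyl group. The alcohol, ethanol, carries H7 and one further hydrogen on C7, and H8 on O8. The aldehyde carries one hydrogen on C6, which is double-bonded to O3. H7 passes from C7 to C6: the H7-C7 bond breaks and the H7-C6 bond forms. H8 passes from O8 to O3: the O8-H8 bond breaks and the H8-O3 bond forms. C7-O8 rises to a double bond, and the product on this side is acetaldehyde, `C[CH:7]=[O:8]`. C6-O3 drops to a single bond, and C6 ends as a methylene carbon bound to O3, which bears the former H8, in the alcohol `COC(C)(C)CO`. The zero of every barrier is the separated molecules; barriers are told in electronic energy, at B3LYP-D3(BJ)/def2-SVP; the structures are the gas-phase ones throughout, and a solvent model is laid on them in single-point calculations. This step's barrier stands at 18.9 kcal/mol in a conductor-like polarizable continuum model of acetonitrile and at 18.5 kcal/mol in the SMD (solvation model based on density) continuum model of acetonitrile; that makes a shift of -0.4 kcal/mol. In the class as counted, 249 steps, the barrier shifts by a median of -0.8 kcal/mol, in eight of ten steps by -1.0 kcal/mol to -0.5 kcal/mol; this step, itself counted, lies above that span. When a further step of the class is taken up, take 0.8 kcal/mol off its barrier in the conductor-like model of acetonitrile to estimate the one in the SMD model of acetonitrile; that estimate has a margin of 0.3 kcal/mol, the farthest that the span runs from its median; the margin is on the shift alone, not on how true either model is. Carried out on this step, the rule gives 18.9 kcal/mol less 0.8 kcal/mol, that is 18.1 kcal/mol, while the SMD model of acetonitrile gives 18.5 kcal/mol; the two lie 0.4 kcal/mol apart, outside the margin; with nothing taken off the gap would be the same, 0.4 kcal/mol. On the same geometries the more reliable ωB97M-V/def2-TZVP puts this step's gas-phase barrier 9.1 kcal/mol higher than B3LYP-D3(BJ)/def2-SVP does.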